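The question is which bonds change in the step `CC1(C)O[CH:5](C)[C:7]1=O.[CH2:6]=[CH2:4]>>CC1(C)O[CH:5](C)[CH2:6][CH2:4][C:7]1=O` and what barrier that step has. Steps of two public data sets, computed anew, with the same pattern of forming, breaking and order-changing bonds between the same elements make up its class. C5-C6 and C4-C7 are the two bonds to be made, and C5-C7 is the one bond to be broken. C4-C6, the double bond of ethene, drops to a single bond in the same step. One reactant is a ketone with a four-membered ring, whose ring atoms are C7, a carbon bearing two methyl groups, the ring oxygen and C5. C7 is the carbonyl carbon, bonded to C5 on one side and to the dimethyl carbon on the other. C5 carries one hydrogen and one methyl group and is bonded to the ring oxygen. The bond to be broken, C5-C7, is therefore a ring bond joining the carbonyl carbon to the carbon that bears the ring oxygen. The other reactant is ethene, whose two carbons are C4 and C6, each a methylene end with two hydrogens and no other substituent. Only the labels tell these ends apart: C6 is the end that becomes bonded to C5, and C4 the end that becomes bonded to C7. At the saddle point the reacting atoms C4, C5, C6 and C7 form a ring of four atoms. The product is a ketone with a six-membered ring, in which C6 and C4 are new ring members between C5 and C7. C5 now bears C6 beside its hydrogen, its methyl group and the ring oxygen, and C7 now bears C4 beside its carbonyl oxygen and the dimethyl carbon. No atom on either side carries a formal charge. Counted from the separated molecules: electronic energies, gas phase, geometries from B3LYP-D3(BJ)/def2-SVP throughout. Between B3LYP/def2-SVP and B3LYP-D3(BJ)/def2-SVP this step's barrier moves by -6.5 kcal/mol: from 65.0 kcal/mol to 58.5 kcal/mol. In its class, 189 steps computed alike, the same change comes to -7.1 kcal/mol in the median and to between -8.6 kcal/mol and -5.6 kcal/mol in eight of ten: this step lies inside that span. Add the class's median to a barrier at B3LYP/def2-SVP: in eight of ten or more of these steps the sum lay within 1.5 kcal/mol of the barrier at B3LYP-D3(BJ)/def2-SVP; on a next step of the class allow for as much. For this step too the sum came within the allowance: 57.9 kcal/mol, 0.6 kcal/mol from its barrier at B3LYP-D3(BJ)/def2-SVP; taken as it is, the barrier at B3LYP/def2-SVP misses that at B3LYP-D3(BJ)/def2-SVP by 6.5 kcal/mol; this step is itself among the 189 steps counted.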